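Here, in `CC(=O)[C:9]([CH-:4][N+:8]#[C:5]C)=[C:3](C)[CH3:7]>>CC(=O)/[C:9](=[CH:4]/[N:8]=[CH:5]/C)[C:3](C)=[CH2:7]`, you have one bond to make, H7-C5, and one to break, H7-C7. What sits around those two bonds? C7 is a methyl carbon on C3, and C3 also carries a second methyl group. C3 is double-bonded to C9. C9 bears the acetyl group and is joined to C4, and C4 carries the formal negative charge beside N8, which carries the positive one. N8 is triply bonded to C5, the carbon with the remaining methyl group. So H7 has to travel from one end of this chain to the other. The step drawn here, read from left to right, is a [1,6] shift of hydrogen from a methyl group, cis to the dipole on the far carbon of the vinyl group, to the nitrile carbon of a C-vinyl nitrile ylide, giving a 2-azatriene.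

Now follow the drawing to the right-hand side. C7-C3 rises to a double bond, C3-C9 drops to a single bond, C9-C4 rises to a double bond, and N8-C5 drops from a triple to a double bond. Does the drawing tell you the price of this change? It does not. You are left with open questions. How high is the barrier? From which point do you count it? How far does the number move when the level of theory changes? And where does the step end up?

Take the height. You need a convention for that: unless something else is named, barriers are counted from the reactant at its lowest located minimum and given in electronic energy, in the gas phase, at ωB97M-V/def2-TZVP//B3LYP-D3(BJ)/def2-SVP. On this footing, the step faces a 12.3 kcal/mol barrier at ωB97M-V/def2-TZVP//B3LYP-D3(BJ)/def2-SVP in the gas phase, in electronic energy, above the reactant at its lowest located minimum.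

Is that the one place to start counting? The path has a minimum at its reactant end, a starting point of its own. From there the climb comes out as an 11.7 kcal/mol barrier at ωB97M-V/def2-TZVP//B3LYP-D3(BJ)/def2-SVP in the gas phase, in electronic energy, above the minimum at the reactant end of the path.

Now keep the structures and change the level. Level after level on the same structures (the saddle point and the minima on both sides, from B3LYP-D3(BJ)/def2-SVP), the barrier in electronic energy above the reactant at its lowest located minimum in the gas phase reads 8.6 kcal/mol at B3LYP-D3(BJ)/def2-SVP, 9.2 kcal/mol at B3LYP-D3(BJ)/6-31G(d), 9.8 kcal/mol at ωB97X-D/def2-SVP and 12.3 kcal/mol at ωB97M-V/def2-TZVP. How far does a neighbouring level stand from the one used for the geometry? Take one comparison: from B3LYP-D3(BJ)/def2-SVP to B3LYP-D3(BJ)/6-31G(d)//B3LYP-D3(BJ)/def2-SVP the barrier, counted from the reactant at its lowest located minimum, moves by 0.6 kcal/mol: the two values count as about the same; both barriers are in electronic energy in the gas phase. Take another: from B3LYP-D3(BJ)/def2-SVP to ωB97X-D/def2-SVP//B3LYP-D3(BJ)/def2-SVP the barrier, counted from the reactant at its lowest located minimum, rises by 1.2 kcal/mol; both barriers are in electronic energy in the gas phase.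

Where does the step lead? The path shows a reaction energy of -22.6 kcal/mol at B3LYP-D3(BJ)/def2-SVP in the gas phase, in electronic energy, between the minima at the two ends of the path. The path also shows a reaction energy of -28.1 kcal/mol at ωB97M-V/def2-TZVP//B3LYP-D3(BJ)/def2-SVP in the gas phase, in electronic energy, between the minima at the two ends of the path.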